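`c1ccc(/[CH:7]=[CH:6]\[CH2:4][SiH3:2])cc1`

In the structures as drawn, a phenyl ring sits on C7 and a silyl group on C4, with C6 between them: `c1ccc(/[CH:7]=[CH:6]\[CH2:4][SiH3:2])cc1>>c1ccc([C@H:7]([SiH3:2])[CH:6]=[CH2:4])cc1`. The step drawn here, read from left to right, is a 1,3-silyl shift of an allylsilane.

The reactant, `[SiH3:2][CH2:4]/[CH:6]=[CH:7]\c1ccccc1`, is a chain of three carbons with the phenyl ring at one end and silicon at the other. C7 carries the phenyl ring and one hydrogen and is doubly bonded to C6, which carries one hydrogen of its own. Across that double bond, the phenyl ring and C4 are drawn cis. C4 is a methylene carbon, singly bonded to C6 and to Si2. Si2 carries three hydrogens, and C4 is the one carbon bonded to it. The molecule's one ring is the six-membered phenyl ring.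

The change is confined to Si2, C4, C6 and C7. The silyl group is bonded to C4 on the left of the arrow and to C7 on the right: Si2-C7 forms and Si2-C4 breaks. Within the chain, C4-C6 rises to a double bond and C6-C7 drops to a single bond. In the product, `[CH2:4]=[CH:6][C@@H:7]([SiH3:2])c1ccccc1`, the new double bond ends in C4, now a methylene end with silicon gone from it. C7 now bears four different substituents, namely the silyl group, the phenyl ring, C6 and one hydrogen, so it is a stereocentre, drawn as a single configuration.

Gas phase, electronic energies, barriers from the reactant at its lowest located minimum; the geometries come from B3LYP-D3(BJ)/def2-SVP. At B3LYP-D3(BJ)/def2-SVP this step's barrier is 48.6 kcal/mol, at ωB97M-V/def2-TZVP 48.5 kcal/mol: a move by -0.1 kcal/mol. That move has a median of -1.5 kcal/mol in its class (138 steps computed alike) and runs from -2.7 kcal/mol to 0.0 kcal/mol in eight of ten: this step lies inside that span. In eight of ten or more of these steps the class's median, added to the barrier at B3LYP-D3(BJ)/def2-SVP, gave the barrier at ωB97M-V/def2-TZVP to within 1.5 kcal/mol: on a next step of the class computed alike allow for that much. On this step itself 48.6 kcal/mol with the median added gives 47.1 kcal/mol, 1.4 kcal/mol from the 48.5 kcal/mol at ωB97M-V/def2-TZVP: within that allowance; without the median added the miss is 0.1 kcal/mol; this step is itself among the 138 steps counted.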